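`C[C:4]1=[CH:9][CH2:1][S:7](=O)(=O)[CH2:6][CH:5]=[C:2]1C#N>>C/[C:4]([CH:9]=[CH2:1])=[C:2](\C#N)[CH:5]=[CH2:6].O=[S:7]=O`

`C[C:4]1=[CH:9][CH2:1][S:7](=O)(=O)[CH2:6][CH:5]=[C:2]1c1ccccc1Cl>>C/[C:4]([CH:9]=[CH2:1])=[C:2](\c1ccccc1Cl)[CH:5]=[CH2:6].O=[S:7]=O`

Taken from left to right as drawn, the one reaction is a cheletropic loss of sulfur dioxide from a 2,7-dihydrothiepine 1,1-dioxide to a hexa-1,3,5-triene whose middle double bond is cis along the chain and so is the other.

One thing separates the two structures: the group on C2, a cyano group in the cyano member and a 2-chlorophenyl group in the 2-chlorophenyl member. On the left-hand side of each reaction stands one molecule, a ring of seven atoms, one of them a sulfur carrying two oxygens. On the right-hand side of each stand two molecules: an open chain of six carbons bearing the group, and sulfur dioxide. The changes in the drawing are the same for both members. Two bonds break: C1-S7 breaks and C6-S7 breaks. That opens the ring, and S7 appears on the right-hand side in sulfur dioxide with its two oxygens. The right-hand side has no link between two atoms that were unconnected on the left-hand side; what it has is double bonds in new places. C1-C9 rises to a double bond, C4-C2 rises to a double bond, and C5-C6 rises to a double bond. C9-C4 drops to a single bond, and C2-C5 drops to a single bond. The changed group is attached to C2 on both sides, directly on an atom whose bonds change: on the left-hand side C2 is an end of the double bond to C5, and on the right-hand side it is an end of the middle double bond of the chain, the one to C4. On the left-hand side, C2 is joined to C5, C5 to C6, and C6 to S7.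

Lower means more negative or less positive, and a lower member is named only where the two differ by more than 1.0 kcal/mol; either member's reaction energy is a difference between the separate, relaxed molecules of the two sides: right-hand side less left-hand side; reactants and products keep their gas-phase structures, and the solvent model is applied to these in a single-point calculation; neither the kind of energy nor the level changes: each number is an electronic reaction energy at B3LYP-D3(BJ)/def2-SVP. The reaction energies in the gas phase are 10.4 kcal/mol (the cyano member) and 15.8 kcal/mol (the 2-chlorophenyl member); the two differ by 5.4 kcal/mol, with the cyano member the lower. The cyano member's reaction energy in a conductor-like polarizable continuum model of toluene amounts to 12.0 kcal/mol, the 2-chlorophenyl member's to 17.4 kcal/mol: the cyano member is lower in reaction energy by 5.4 kcal/mol. On paper, the 2-chlorophenyl member's reaction forwards and the cyano member's backwards add up to an exchange, whose energy is the 2-chlorophenyl member's reaction energy less the cyano member's. On going from the gas phase to the conductor-like model of toluene the reaction energy of the cyano member shifts by +1.6 kcal/mol, the one of the 2-chlorophenyl member by +1.6 kcal/mol; the difference is +5.4 kcal/mol both times: unchanged to the tenth. Within the class (128 counted pairs from 92 reactions), this change of medium shifts a reaction energy by 1.6 kcal/mol and the difference within a pair by 0.2 kcal/mol, median sizes; in eight pairs out of ten the difference changes by at most 0.4 kcal/mol; for the 82 pairs that can be ranked in the gas phase, the ranking in the conductor-like model of toluene is the same in 75, reversed in none and too close to call in 7; this pair was itself counted. For one more pair from the class, no correction is applied: the difference in the gas phase is taken over in the conductor-like model of toluene, and eight times out of ten that misses by 0.4 kcal/mol or less; the ranking is kept in 75 of 82 ranked pairs; for a single reaction energy the median shift is 1.6 kcal/mol, two times the difference's 0.2 kcal/mol or more; the 0.4 kcal/mol reflects how the differences scatter, not how accurate the continuum model is. In this pair the difference is the same to the tenth at both settings, within the rule's 0.4 kcal/mol; and the cyano member keeps the lower reaction energy from the gas phase to the conductor-like model of toluene.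

How often such an estimate holds was counted on some computed cases of the class; for further cases it may hold less often.

B3LYP-D3(BJ)/def2-SVP puts the gas-phase reaction energies too low: on the same geometries ωB97M-V/def2-TZVP gives +18.4 kcal/mol for the cyano member and +23.3 kcal/mol for the 2-chlorophenyl member.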